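`COC(=O)C[N+:8]([B-:5](F)(F)[CH2:1][CH:2]=[CH2:3])=[CH2:9]>>COC(=O)C[N:8]([B:5](F)F)[CH2:9][CH2:3][CH:2]=[CH2:1]`
`CC(C)C[N+:8]([B-:5](F)(F)[CH2:1][CH:2]=[CH2:3])=[CH2:9]>>CC(C)C[N:8]([B:5](F)F)[CH2:9][CH2:3][CH:2]=[CH2:1]`

As drawn, from left to right, either reaction is a transfer of the allyl group from boron to the imine carbon within the adduct of an allylborane with an imine, over a ring of six, giving an aminoborane.

One change between the two structures: the group on N8. The (methoxycarbonyl)methyl member has a methylene there carrying a methyl ester; the isobutyl member has a methylene carrying a carbon with two methyl groups. Everything else in the drawing is shared. In each reactant, N8 carries the formal positive charge, with a double bond to the methylene carbon C9 and a single bond to B5. B5 carries the formal negative charge and holds two fluorines plus the allyl chain C1, C2, C3, whose double bond is C2-C3. The bond changes are the same in both members: C3-C9 forms and C1-B5 breaks. Alongside those, N8-C9 drops to a single bond, C3-C2 drops to a single bond, and C2-C1 rises to a double bond. Note where the varied group sits: N8 itself forms and breaks no bond, but it is directly bonded to B5 and C9, the atoms that do. In each product, N8 is neutral and holds B5, the varied group and C9. B5 is neutral too, with its two fluorines and N8 as its only partners. C9 now carries the chain C3, C2, C1, which ends in the terminal double bond C2-C1.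

Each structure is the one optimised in the gas phase, with the solvent model added by a single-point calculation; gaps of 1.0 kcal/mol or less are left uncalled; both members' barriers are counted from the reactant at its lowest located minimum; the numbers compared are electronic energies at B3LYP-D3(BJ)/def2-SVP. In the gas phase, the (methoxycarbonyl)methyl member has a barrier of 4.4 kcal/mol and the isobutyl member one of 5.7 kcal/mol; the gap is 1.3 kcal/mol, and the lower barrier is the (methoxycarbonyl)methyl member's. The barriers in a conductor-like polarizable continuum model of toluene are 5.1 kcal/mol for the (methoxycarbonyl)methyl member and 6.7 kcal/mol for the isobutyl member; between the two lies a gap of 1.6 kcal/mol, the (methoxycarbonyl)methyl member being the lower. The (methoxycarbonyl)methyl member's barrier moves by +0.7 kcal/mol from the gas phase to the conductor-like model of toluene, the isobutyl member's by +1.0 kcal/mol: the gap (the isobutyl member's barrier less the (methoxycarbonyl)methyl member's) goes from +1.3 kcal/mol to +1.6 kcal/mol and so moves by 0.3 kcal/mol. Taking the counted pairs of the class together, 213 pairs of 158 reactions, a barrier's move has a median size of 1.1 kcal/mol, a gap's move one of 0.3 kcal/mol, and eight of ten gaps move by no more than 0.6 kcal/mol; of the 136 pairs whose gap is called in the gas phase, the order in the conductor-like model of toluene is the same in 129, the reverse in none and too close to call in 7; this pair is among those counted. Should a further pair of this class come up, take the gap in the gas phase as the estimate of the gap in the conductor-like model of toluene, usually to within 0.6 kcal/mol; a single barrier is another matter: its median move, 1.1 kcal/mol, is at least twice the gap's, 0.3 kcal/mol; none of these numbers says how accurate the continuum model is. This pair's gap moves by 0.3 kcal/mol, within the allowance of 0.6 kcal/mol; and the order stands: the lower barrier is the (methoxycarbonyl)methyl member's in the gas phase and in the conductor-like model of toluene.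

How often such an estimate holds was counted on some computed cases of the class; for further cases it may hold less often.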